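`c1cc([C:9](c2ccoc2)=[CH:4][CH2:6][N:5]=[N+:7]=[N-:2])co1`

A: Two furan rings sit on C9, each joined through a ring carbon, and C9 is doubly bonded to C4. C9 carries no hydrogen, C4 carries one and C6 carries two. The azide hangs from the methylene carbon C6 through N5, and N2 is its terminal nitrogen. The drawn step is `c1cc([C:9](c2ccoc2)=[CH:4][CH2:6][N:5]=[N+:7]=[N-:2])co1>>c1cc([C:9](c2ccoc2)([N:2]=[N+:7]=[N-:5])[CH:4]=[CH2:6])co1`.

B: C4 stands between C6 and C9, then. What has to change?

A: The step drawn here, read from left to right, is a [3,3]-sigmatropic shift of an allylic azide (Winstein rearrangement).

A: N2-C9 forms and N5-C6 breaks. C6-C4 rises to a double bond, and C4-C9 drops to a single bond.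

B: In the product, C9 bears both furan rings, N2 and C4, and C4 and C6 make up a vinyl group. What do the two bonds at the ends of the azide look like at the saddle point?

A: By bond order is meant the Wiberg bond order in the IAO basis, by charge the IAO charge, at B3LYP-D3(BJ)/def2-SVP. The saddle point shows lengths of 2.20 Å for N2-C9 and 2.33 Å for N5-C6 at the transition state. For scale, the path starts from N5-C6 measuring 1.48 Å at the reactant end of the path and ends with N2-C9 measuring 1.50 Å at the product end of the path.

B: And in bond order?

A: The calculation has a bond order of 0.30 for N2-C9 at the transition state and a bond order of 0.24 for N5-C6. N2-C9 stands at 33% of its change in bond order, and N5-C6 stands at 76% of its change in bond order.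

B: Which of the two moves sooner along the path, and where does the saddle point lie between the two ends?

A: Along the path N5-C6 changes before N2-C9. The path has a single stage, and the two forming and breaking bonds have made 54% of their change in bond order on average at the transition state. This is a central transition state.

B: What of the two nitrogen-nitrogen bonds inside the azide?

A: The saddle point has a bond order of 1.87 for N2-N7 at the transition state and a bond order of 1.96 for N7-N5.

B: Does charge collect on the nitrogen arriving at C9, or on the one leaving C6?

A: N2 carries a charge of -0.19 e on N2 at the reactant end of the path and a charge of -0.35 e on N2 at the transition state. N5 has a charge of -0.30 e on N5 at the reactant end of the path and a charge of -0.31 e on N5 at the transition state.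

B: How high is the climb?

A: Energies are given in electronic energy at ωB97M-V/def2-TZVP//B3LYP-D3(BJ)/def2-SVP in the gas phase, unless something else is named, and a barrier is counted from the reactant at its lowest located minimum. The climb comes out as a 30.2 kcal/mol barrier in electronic energy above the reactant at its lowest located minimum at ωB97M-V/def2-TZVP//B3LYP-D3(BJ)/def2-SVP in the gas phase.

B: How much does the choice of method move it?

A: Level after level on the same structures (the saddle point and the minima on both sides, from B3LYP-D3(BJ)/def2-SVP), the barrier in electronic energy above the reactant at its lowest located minimum in the gas phase reads 27.1 kcal/mol at B3LYP-D3(BJ)/def2-SVP, 24.9 kcal/mol at B3LYP-D3(BJ)/def2-TZVP, 31.2 kcal/mol at M06-2X/6-31G(d), 31.5 kcal/mol at M06-2X/def2-TZVP and 30.2 kcal/mol at ωB97M-V/def2-TZVP.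

B: And the surrounding medium?

A: At B3LYP-D3(BJ)/def2-SVP, in electronic energy, a conductor-like polarizable continuum model of acetonitrile in place of the gas phase lowers the barrier, counted from the reactant at its lowest located minimum, by 2.3 kcal/mol.

B: Where does the step end?

A: The step closes with a 4.9 kcal/mol reaction energy in electronic energy between the reactant and the product, each at its lowest located minimum at ωB97M-V/def2-TZVP//B3LYP-D3(BJ)/def2-SVP in the gas phase.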